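Start with what is drawn. The enone `C[C:4](=[CH2:8])[C:7](C)=[O:1]` carries a methyl group on C4 and another on the carbonyl carbon C7; its free end is the methylene C8, and at the other end of the four-atom chain sits the carbonyl oxygen O1. The partner `C1C[CH:9]=[CH:3]O1` is a five-membered ring with one oxygen, and that ring oxygen is bonded directly to C3, while C9 is the alkene carbon next to a ring methylene. The product `C[C:4]1=[C:7](C)[O:1][C@H:3]2OCC[C@H:9]2[CH2:8]1` holds a new six-membered ring fused to the old five-membered one. Two bonds form: C8-C9 is the new carbon-carbon bond, and O1-C3 is the new carbon-oxygen bond. In the drawn structures C4-C7 rises to a double bond, while C8-C4, C7-O1 and C9-C3 each drop to a single bond. At the transition state the reacting atoms form a ring of six atoms, in the endo arrangement.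

What would one expect from the structures alone? The forecaster reasoned that the carbonyl group pulls density out of the enone unit and that the ring oxygen pushes density onto C9. It expected the contact between C9 and the methylene C8 to come ahead of the closure of O1 onto C3. The forecaster thought that no true intermediate would appear, so the path should run smoothly in a single stage. The forecaster argued that the two methyl groups would make the enone a somewhat poorer acceptor, and it expected a bound starting complex to add to the climb. The forecaster judged that one advanced bond beside one that had scarcely started should average out to a central transition state.

Now the path itself, from the reactant end. Two conventions are needed: bond orders are Wiberg bond orders in the IAO basis, and energies are given in electronic energy at B3LYP-D3(BJ)/def2-SVP in the gas phase, unless something else is named, and a barrier is counted from the complex of the two partners. On the way up, the thing to look at is the two gaps that must close: at 24% of the stretch of the path in which the bonds change the electronic energy at B3LYP-D3(BJ)/def2-SVP in the gas phase is 16.5 kcal/mol above the complex of the two partners, with C8-C9 at 2.20 Å (bond order 0.26), O1-C3 at 2.44 Å (0.10). The top of the climb comes out as a 19.6 kcal/mol barrier in electronic energy above the complex of the two partners at B3LYP-D3(BJ)/def2-SVP in the gas phase. The same geometries with a second functional show a 25.2 kcal/mol barrier in electronic energy above the complex of the two partners at ωB97M-V/def2-TZVP//B3LYP-D3(BJ)/def2-SVP in the gas phase. On the height of the climb, the blind forecast of 18.0 kcal/mol for the barrier in electronic energy above the complex of the two partners at B3LYP-D3(BJ)/def2-SVP in the gas phase lies 1.6 kcal/mol under the calculated value and counts as a hit.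

Where does the top lie along the bond changes? The blind forecast that the transition state would be central does not hold: judged by how far the bond changes have come, the transition state is early.

Past the top, the carbon-oxygen gap is the place to watch: at 76% of the stretch of the path in which the bonds change the electronic energy at B3LYP-D3(BJ)/def2-SVP in the gas phase is 3.6 kcal/mol above the complex of the two partners, with C8-C9 at 1.58 Å (bond order 0.94), O1-C3 at 1.93 Å (0.57). As for the sequence of the two new bonds, the blind forecast that C8-C9 would change before O1-C3 along the path holds: along the path O1-C3 lags behind C8-C9. The forecast that the path would run in one stage holds: along the path the bonds change in one stage.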